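Named by their atom labels, the bonds to be made and broken are read from the reaction as drawn: `C[Se@@:4](=[O:1])[CH2:9][CH2:7]c1ncco1>>C[Se:4][OH:1].c1coc([CH:7]=[CH2:9])n1`. As drawn, from left to right, this step is a selenoxide syn elimination. H7-O1 is the one bond that forms, and H7-C7 and C9-Se4 are the two that break. Two further bonds change their order in the same step: C7-C9 rises to a double bond, and Se4-O1 drops to a single bond.

The reactant is a single molecule, `C[Se@@:4](=[O:1])[CH2:9][CH2:7]c1ncco1`. Its selenium atom, Se4, bears three groups: a methyl group, O1 through a drawn double bond, and C9. The selenium is drawn with a defined configuration. C9 is a methylene carbon bonded to Se4 and C7. C7 is a second methylene carbon, and it bears H7, one further hydrogen and an oxazole ring. That ring has five atoms, an oxygen and a nitrogen among them, and it is joined to C7 through the carbon lying between those two heteroatoms. Its remaining two carbons each carry a hydrogen, and the ring bears no other substituent. O1 and H7 stand in the same molecule, linked through the chain of Se4, C9 and C7. At the saddle point the reacting atoms form a ring of five atoms: O1, H7, C7, C9 and Se4. The methyl group and the oxazole ring carry no labels, and none of their bonds stands among those that change.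

One molecule gives two. The new feature of `C[Se:4][OH:1]` is its hydroxyl group, made of O1 and the former H7, on a selenium atom that now has two substituents. The new feature of `[CH2:9]=[CH:7]c1ncco1` is its vinyl group, with the oxazole ring on C7 and C9 as a terminal methylene.

Counted from the reactant at its lowest located minimum; in this class one molecule passes through the saddle point; all at B3LYP-D3(BJ)/def2-SVP, geometries and harmonic frequencies too, as an ideal gas at 298.15 K and 1 atm. From electronic to Gibbs free energy a barrier adds three changes: zero-point energy, thermal enthalpy, and entropy times minus the temperature. A correction of -3.2 kcal/mol leads from 15.3 kcal/mol in electronic energy to 12.1 kcal/mol in free energy. In the 69 reactions counted for this class the median correction is -3.6 kcal/mol, four in five from -4.3 kcal/mol to -3.0 kcal/mol; here it lies inside that range. Taking 3.6 kcal/mol off the electronic barrier of each of these reactions gave the one in free energy to within 0.7 kcal/mol in at least four cases in five: the margin to keep. For this reaction the median correction gives 11.7 kcal/mol, the computed barrier 12.1 kcal/mol: a gap of 0.4 kcal/mol, inside the margin.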